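The forecaster could see two drawings and a list of the bonds that change, and nothing else: no energy, no distance, no bond order. The starting material is `O[C:6]([O:5][C:8]#[N:3])=[CH2:2]`. In it C6 carries a hydroxyl group, a double bond to the methylene carbon C2, and the oxygen O5, which in turn is bonded to C8 of a cyano group whose other atom is N3. The product is `O[C:6](=[O:5])[CH2:2][N+:3]#[C-:8]`, a carboxylic acid with an isocyano group on its methylene carbon. Reading one drawing against the other, the bond C2-N3 forms and the bond O5-C8 breaks. Between them, C6-O5 rises to a double bond and C6-C2 drops to a single bond. The two-atom unit made of C8 and N3 leaves the oxygen by its carbon end and arrives at C2 by its nitrogen end.

From this the forecaster reasoned that the cyano unit would turn around as it travels from oxygen to carbon. It reasoned that the unit should be a good departing group, able to carry negative charge while in flight. The forecaster concluded that O5-C8 could therefore stretch a long way at little cost while C2-N3 was still open. It pictured a saddle point with both ends of the migrating unit at long distances from the frame. For O5-C8 it expected a distance beyond that of a normal single bond. For C2-N3 it expected a still greater distance, since it thought that C2 would only be starting to pyramidalise. The forecaster judged that neither bond change would be far along, and it guessed a central transition state. On the energy, the forecaster argued that the small cyclic arrangement and the separation of charge without any surrounding medium should keep the barrier high. It also thought that the barrier would stay below the cost of falling apart into ions.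

Now the calculation, beginning with the geometry. In the optimised starting structure one finds O5-C8 measuring 1.29 Å at the reactant end of the path. The saddle point has O5-C8 measuring 1.42 Å at the transition state. On this breaking bond, the forecast of 1.95 Å for O5-C8 came out 0.53 Å too long. The other end of the migrating unit comes next. The same saddle point shows C2-N3 measuring 1.91 Å, and the finished bond appears as C2-N3 measuring 1.41 Å at the product end of the path. For the nitrogen end, the blind forecast of 2.25 Å for C2-N3 at the transition state came out 0.34 Å too long.

Distances say where the atoms are; how much bonding they share is a separate question. A word on terms before that: by bond order is meant the Wiberg bond order in the IAO basis, by charge the IAO charge, at B3LYP-D3(BJ)/def2-SVP. The new contact carries a bond order of 0.56 for C2-N3 at the transition state, and the old one still has a bond order of 0.95 for O5-C8. Counted as progress, C2-N3 has made 54% of its change in bond order, whereas O5-C8 has made 17% of its change in bond order. As for the sequence, along the path O5-C8 lags behind C2-N3. The forecaster's guess that O5-C8 would stretch a long way while C2-N3 was still open therefore does not hold. The frame between the two bonds has a bond order of 1.18 for C6-O5 at the transition state and a bond order of 1.31 for C6-C2. The two forming and breaking bonds have made 35% of their change in bond order on average. Regarding where the saddle point lies on the way from one drawing to the other, the blind forecast that the transition state would be central does not hold: this is an early transition state.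

The charge on the migrating carbon can be followed as well. C8 begins with a charge of 0.31 e on C8 at the reactant end of the path and reaches the saddle point with a charge of 0.02 e on C8 at the transition state. Its partner N3 begins with a charge of -0.28 e on N3 at the reactant end of the path and has a charge of -0.26 e on N3 at the transition state.

What remains is the energy. The convention is this: barriers are counted from the minimum at the reactant end of the path; unless something else is named they are given in electronic energy, in the gas phase, at ωB97M-V/def2-TZVP//B3LYP-D3(BJ)/def2-SVP. From end to end the rearrangement has a -23.7 kcal/mol reaction energy in electronic energy between the minima at the two ends of the path at ωB97M-V/def2-TZVP//B3LYP-D3(BJ)/def2-SVP in the gas phase. The climb to the saddle point comes out as a 57.0 kcal/mol barrier in electronic energy above the minimum at the reactant end of the path at ωB97M-V/def2-TZVP//B3LYP-D3(BJ)/def2-SVP in the gas phase. The blind forecast of 38.0 kcal/mol for the barrier in electronic energy above the minimum at the reactant end of the path at ωB97M-V/def2-TZVP//B3LYP-D3(BJ)/def2-SVP in the gas phase came out 19.0 kcal/mol too low.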